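In `C=C[N:3]=[N+:1]=[N-:2].C[C:4]#[C:6]c1cccnc1>>C=C[n:3]1[n:1][n:2][c:6](-c2cccnc2)[c:4]1C` the bonds to make are N3-C4 and N2-C6. I find nothing that has to break outright. The triple bond C4-C6 ends as a ring bond, and N1-N2 stays as a ring bond too. The new ring has five atoms: N3, N1, N2, C6 and C4. I call this path 1, and its product is `C=Cn1nnc(-c2cccnc2)c1C`.

Now I check the ends of each molecule. The triple bond has two different ends: C4 carries the methyl group and C6 carries the pyridyl ring. The azide has two different ends as well: N3 carries the vinyl group and N2 is bare. So a second pairing exists. Path 2 makes N3-C6 and N2-C4, and its product is `C=C[n:3]1[n:1][n:2][c:4](C)[c:6]1-c1cccnc1`. The ring atoms are the same. On path 1, the methyl-bearing C4 ends up bonded to N3. On path 2, the pyridyl-bearing C6 does.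

That is the fork, and I write down what is open. How long are the new bonds at each transition state? How far have they come? How high is each barrier from the shared start? What sets the two transition states apart?

I take path 1. The optimised structure has N3-C4 at 2.23 Å and N2-C6 at 2.18 Å at the transition state of path 1. How far have these two come? I count that in bond order, and by bond order is meant the Wiberg bond order in the IAO basis, at B3LYP-D3(BJ)/def2-SVP. N3-C4 has covered 20% of the way to its product bond order at the transition state of path 1, and N2-C6 has covered 23% of the way to its product bond order.

I treat path 2 the same way. Its optimised structure has N3-C6 at 2.27 Å and N2-C4 at 2.11 Å at the transition state of path 2. Now the progress of this pair. N3-C6 has covered 19% of the way to its product bond order, and N2-C4 has covered 24% of the way to its product bond order.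

I have both geometries, and I need energies next. The level is ωB97M-V/def2-TZVP//B3LYP-D3(BJ)/def2-SVP in the gas phase and the energies are given in electronic energy, unless something else is named; a barrier is counted from the separated molecules. Now I put the two paths on their common zero. The barrier in electronic energy above the separated molecules at ωB97M-V/def2-TZVP//B3LYP-D3(BJ)/def2-SVP in the gas phase on path 1, 21.9 kcal/mol, and that on path 2, 21.2 kcal/mol, are about the same. As a gap, the barrier in electronic energy above the separated molecules at ωB97M-V/def2-TZVP//B3LYP-D3(BJ)/def2-SVP in the gas phase of path 2 and that of path 1 lie 0.7 kcal/mol apart, which counts as about the same. Can I name one path from these two barriers? Path 2 and path 1 lie too close to name a winner.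

What about the far side of each path, the two products? The reaction energy in electronic energy between the separate, relaxed molecules of the two sides at ωB97M-V/def2-TZVP//B3LYP-D3(BJ)/def2-SVP in the gas phase on path 1, -70.6 kcal/mol, is lower than that on path 2, -69.3 kcal/mol.

Back to the transition states, one question at a time. Which new bond has the shorter distance on path 1? N2-C6 at the transition state of path 1, 2.18 Å, is shorter than N3-C4, 2.23 Å. Does the bond order split that pair? At the transition state of path 1, N2-C6 and N3-C4 are about equally far along.

I ask the same two things of path 2. N2-C4 at the transition state of path 2, 2.11 Å, is shorter than N3-C6, 2.27 Å. And the bond order of this pair? At the transition state of path 2, N2-C4 and N3-C6 are about equally far along.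

Where on its way does each saddle point stand? The transition state is early in both paths.

One more pair of barriers remains, from the method that made the geometries. I set it down beside the first pair. The barrier in electronic energy above the separated molecules at B3LYP-D3(BJ)/def2-SVP in the gas phase on path 1, 15.7 kcal/mol, and that on path 2, 15.0 kcal/mol, are about the same.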